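The bonds change in a ring of eight atoms at the transition state, in the reaction `C/[C:1]([N:9]=[CH2:7])=[N:5]/[CH:2]1[O:4][CH2:8]1>>C[C:1](=[N:9]/[CH3:7])/[N:5]=[CH:2]\[CH:8]=[O:4]`: going round, C7, N9, C1, N5, C2, O4, C8 and H8. Take nothing on trust here; read the drawing atom by atom. In the reactant, C1 carries a methyl group and two nitrogens. N9 is double-bonded to the methylene end C7 and singly bonded to C1. N5 is double-bonded to C1 and singly bonded to C2. C2, C8 and O4 make up a three-membered ring, and C8 carries two hydrogens, one of them H8. In the product, C7 is the carbon of a methyl group that holds the former H8, N9 is double-bonded to C1, N5 is double-bonded to C2, and C8 is double-bonded to O4; C2 and C8 are still joined, and the three-membered ring is gone.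

So C7-H8 forms. C8-H8 breaks and C2-O4 breaks. C8-O4 rises to a double bond, C2-N5 rises to a double bond and C1-N9 rises to a double bond, while C1-N5 drops to a single bond and C7-N9 drops to a single bond. Along the path the bonds change in one stage. Three of these bonds carry H8 or open the ring: C7-H8, C8-H8 and C2-O4. They are the ones to check. Bond orders are Wiberg bond orders in the IAO basis. Barriers are counted from the minimum at the reactant end of the path; unless something else is named they are given in electronic energy, in the gas phase, at B3LYP-D3(BJ)/def2-SVP.

At a point on the climb, how far is H8 from C7, and how much bond order remains in C2-O4? In the calculation, at 24% of the stretch of the path in which the bonds change the electronic energy at B3LYP-D3(BJ)/def2-SVP in the gas phase is 31.2 kcal/mol above the minimum at the reactant end of the path, with C7-H8 at 1.83 Å (bond order 0.07), C8-H8 at 1.12 Å (0.86), C2-O4 at 1.78 Å (0.69). Where does the transition state lie? The transition state lies at 51% of the stretch of the path in which the bonds change. And is it early or late, by the bonds themselves? Judged by how far the bond changes have come, the transition state is early. How high is the barrier to it? The calculation gives a 40.4 kcal/mol barrier in electronic energy above the minimum at the reactant end of the path at B3LYP-D3(BJ)/def2-SVP in the gas phase. Beside it stands a 51.7 kcal/mol barrier in electronic energy above the minimum at the reactant end of the path at ωB97M-V/def2-TZVP//B3LYP-D3(BJ)/def2-SVP in the gas phase.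

Now turn to the close of the stretch. Where does H8 stand between C8 and C7, and what remains of C2-O4? On the computed path, at 100% of the stretch of the path in which the bonds change the electronic energy at B3LYP-D3(BJ)/def2-SVP in the gas phase is 5.5 kcal/mol above the minimum at the reactant end of the path, with C7-H8 at 1.11 Å (bond order 0.88), C8-H8 at 1.84 Å (0.05), C2-O4 at 2.22 Å (0.08). The point at 100% of that stretch is not the path's end: its energy stands 25.6 kcal/mol above the minimum at the product end of the path. This step has a -20.1 kcal/mol reaction energy in electronic energy between the minima at the two ends of the path at B3LYP-D3(BJ)/def2-SVP in the gas phase.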